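Two bonds have to be made in `O/[CH:6]=[N:1]\C[CH2:4][OH:7]>>O[CH:6]([N:1]1C[CH2:4]1)[OH:7]`, C4-N1 and C6-O7, and one has to be broken, C4-O7, while C6-N1 drops to a single bond. In the open chain on the left, N1 is joined to C6 by the double bond and to an unlabelled methylene carbon; that carbon is bonded to C4, and C4 carries the hydroxyl oxygen O7. C6 bears a hydroxyl group of its own. On the right, O7 stands on C6, which now holds two hydroxyl groups, and N1 shares a three-membered ring with C4 and the unlabelled carbon. The hydroxyl group that C6 already bears and the bond from N1 to the unlabelled carbon appear on both sides of the arrow. O7 has changed carbon, and C4 has taken N1 as its new partner. At the transition state C4, N1, C6 and O7 form a ring of four atoms. Its four sides are the four bonds named above. What stays open is the timing of these changes and the height of the climb.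

We follow the reaction from the reactant end of the path; what follows is electronic energy at B3LYP-D3(BJ)/def2-SVP in the gas phase wherever nothing else is named, with each barrier counted from the minimum at the reactant end of the path. For the bonds, bond orders are Wiberg bond orders in the IAO basis and charges are IAO charges. Take the three bonds at C4 and O7: at 3% of the stretch of the path in which the bonds change the electronic energy at B3LYP-D3(BJ)/def2-SVP in the gas phase is 41.2 kcal/mol above the minimum at the reactant end of the path, with C4-N1 at 2.32 Å (bond order 0.02), C6-O7 at 1.97 Å (0.19), C4-O7 at 1.47 Å (0.96).

Do the two new bonds, C6-O7 and C4-N1, change together or one after the other? Along the path C6-O7 changes before C4-N1. Where in this stretch does the transition state lie? The transition state lies at 50% of the stretch of the path in which the bonds change. How far have the three forming and breaking bonds come there? The three forming and breaking bonds have made 59% of their change in bond order at the transition state, on average: by that measure (under 40% early, over 60% late) it is central; where it lies on the way, in per cent of the stretch, is another measure. And which of C6-O7 and C4-O7 has come further at that point? At the transition state, C6-O7 is further along than C4-O7, and at the transition state, C4-O7 is further along than C4-N1. How high is the transition state? The calculation finds a barrier in electronic energy above the minimum at the reactant end of the path at B3LYP-D3(BJ)/def2-SVP in the gas phase that comes to 85.1 kcal/mol. Beside it stands a barrier in electronic energy above the minimum at the reactant end of the path at ωB97M-V/def2-TZVP//B3LYP-D3(BJ)/def2-SVP in the gas phase that comes to 82.6 kcal/mol. The path has a single stage.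

C4 is the atom that trades one partner for another: C4-O7 is lost and C4-N1 is the new bond. Once again, take the bonds at C4 and O7: at 98% of the stretch of the path in which the bonds change the electronic energy at B3LYP-D3(BJ)/def2-SVP in the gas phase is 49.8 kcal/mol above the minimum at the reactant end of the path, with C4-N1 at 1.77 Å (bond order 0.86), C6-O7 at 1.40 Å (0.97), C4-O7 at 2.49 Å (0.04). The point at 98% of that stretch is not the path's end: its energy stands 30.7 kcal/mol above the minimum at the product end of the path. The step carries a 19.1 kcal/mol reaction energy in electronic energy between the minima at the two ends of the path at B3LYP-D3(BJ)/def2-SVP in the gas phase.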